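`O=[c:5]1[o:1][n:7][c:3](-[c:4]2ccc(-c3ncco3)nc2)[o:6]1>>O=[C:5]=[O:1].c1coc(-c2cc[c:4]([N:7]=[C:3]=[O:6])cn2)n1`

`CC(C)Oc1cc[c:4](-[c:3]2[n:7][o:1][c:5](=O)[o:6]2)cn1>>CC(C)Oc1cc[c:4]([N:7]=[C:3]=[O:6])cn1.O=[C:5]=[O:1]`

As drawn, from left to right, either reaction is a loss of carbon dioxide from a dioxazolone to an isocyanate (the Lossen type).

The oxazol-2-yl member and the isopropoxy member share one core: a five-membered dioxazolone ring joined by a single bond to a pyridine ring. Going round the dioxazolone, C5 carries the carbonyl oxygen outside the ring and is bonded to O1 and O6. O1 is bonded to N7, N7 is double-bonded to C3, and C3 is bonded to O6. C3 also holds the link out to C4, a carbon of the pyridine.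

Both reactions change the same drawn bonds. One bond forms, C4-N7, and three break: C4-C3, N7-O1 and C5-O6. The pyridine carbon ends up on nitrogen where it sat on carbon, and the dioxazolone comes apart into two pieces. C5 leaves with O1 and its carbonyl oxygen as carbon dioxide, where O1-C5 rises to a double bond. N7, C3 and O6 stay on C4 as the isocyanate group, where C3-O6 rises to a double bond.

The one group that differs stands on the pyridine. The oxazol-2-yl member has an oxazole ring there, joined through the carbon between its oxygen and nitrogen. The isopropoxy member has an isopropyl group attached through oxygen. In both, the group sits on the pyridine carbon opposite C4, next to the ring nitrogen, so it stands further off from the reacting atoms: three ring bonds lie between that carbon and C4. Each reaction gives carbon dioxide and a pyridyl isocyanate that still carries its group at that position.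

The geometries come from the gas phase for both media; either member's barrier starts from the reactant at its lowest located minimum; the barriers are told in electronic energy, all of them at B3LYP-D3(BJ)/def2-SVP; no lower barrier is named where the two lie within 1.0 kcal/mol. In the gas phase one finds a barrier of 42.0 kcal/mol for the oxazol-2-yl member and of 41.2 kcal/mol for the isopropoxy member; at 0.8 kcal/mol apart the two are too close to call. The barriers in a conductor-like polarizable continuum model of toluene are 41.9 kcal/mol for the oxazol-2-yl member and 40.8 kcal/mol for the isopropoxy member; the isopropoxy member's is the lower by 1.1 kcal/mol. The barriers move by -0.1 kcal/mol for the oxazol-2-yl member and by -0.4 kcal/mol for the isopropoxy member between the gas phase and the conductor-like model of toluene; the gap between the two, counted as the isopropoxy member's barrier less the oxazol-2-yl member's, changes from -0.8 kcal/mol to -1.1 kcal/mol, by 0.3 kcal/mol. For the 269 pairs counted in this class, which 190 reactions make up, barriers move by 0.4 kcal/mol in the median, gaps by 0.2 kcal/mol, each taken without its sign; in eight of ten pairs the gap moves by 0.5 kcal/mol at most; of the 63 pairs whose gap is called in the gas phase, the order is kept in the conductor-like model of toluene by 54, turned round by none and too close to call for 9; the count holds this pair too. Should a further pair of this class come up, the gap in the gas phase carries over to the conductor-like model of toluene as it is, within 0.5 kcal/mol in eight cases of ten; a single barrier is another matter: its median move, 0.4 kcal/mol, is at least twice the gap's, 0.2 kcal/mol; how true the continuum model is lies outside these numbers. This pair's gap moves by 0.3 kcal/mol, within the 0.5 kcal/mol that eight of ten keep; in the gas phase the two are too close to call; in the conductor-like model of toluene the isopropoxy member has the lower barrier.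

How often such an estimate holds was counted on some computed cases of the class; for further cases it may hold less often.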